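What could the forecaster see, and what could it not? It saw the structures, the bonds that change, the level, the medium and what was asked, and it saw no number of the calculation. Drawn with labels, the reaction is `[CH:9]#[N+:2][NH-:6].COC(C[C:5]#[CH:7])OC>>COC(C[c:5]1[nH:6][n:2][cH:9][cH:7]1)OC`. As drawn, from left to right, this step is a 1,3-dipolar cycloaddition of a nitrile imine to an alkyne. Partner A is `[CH:9]#[N+:2][NH-:6]`, which bears N2, N6 and C9, and partner B is `[CH:7]#[C:5]CC(OC)OC`, which bears C5 and C7. In partner A, C9 and N6 are the two ends of the chain, with N2 between them. In partner B, C5 and C7 are the carbons of the triple bond, and the chain with the two methoxy groups sits on C5. Two bonds form, C9-C7 and N6-C5. The product has a ring of five atoms.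

What could be reasoned from that alone? The forecaster reasoned that C9 should be the more reactive end of partner A. It expected C9-C7 to be the shorter forming bond at the transition state. The forecaster judged that the chain on C5 would delay N6-C5 and that this bond should stay distinctly longer. The forecaster concluded that the transition state should be early, with the alkyne only starting to bend. As for the height, the forecaster judged partner A to be small and very reactive and partner B to be an unactivated alkyne. It expected a figure for the barrier above the complex, with the lost translational and rotational freedom included.

Now the calculation. What has to be known before any length means anything? The shape of the path. The path has a single stage, and its saddle point has a single imaginary frequency of 416i cm-1. What moves in that mode? Of the stretching of the two forming bonds in the imaginary mode, C9-C7 makes up 63%.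

How long is the forming carbon-carbon bond at that point? The optimised structure has C9-C7 measuring 2.36 Å at the transition state. The forecast of 2.22 Å for C9-C7 came out 0.14 Å too short, which counts as a hit.

And the forming carbon-nitrogen bond? Here the calculation finds N6-C5 measuring 2.40 Å. The forecast of 2.50 Å for N6-C5 came out 0.10 Å too long, which counts as a hit.

A length is one measure, and a bond order is another. The bond orders are of Wiberg's kind, in the IAO basis and the charges are IAO charges, at B3LYP-D3(BJ)/def2-SVP. The saddle point carries C9-C7 with a bond order of 0.24 at the transition state and N6-C5 with a bond order of 0.20. Inside the partners it has N2-N6 with a bond order of 1.50, C9-N2 with a bond order of 2.15 and C7-C5 with a bond order of 2.64. How do the forming bonds stand against their end points? C9-C7 stands at 17% of its change in bond order, and N6-C5 stands at 16% of its change in bond order. At the transition state, C9-C7 and N6-C5 are about equally far along, with a synchronicity of 0.94 at the transition state. The blind forecast that the transition state would be early holds: the transition state is early.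

The sceptic's next question is what reaching this geometry costs, and that needs a convention. Unless the sentence names something else, read every energy as free energy (low modes after Grimme, 1 atm) at ωB97M-V/def2-TZVP on geometries from B3LYP-D3(BJ)/def2-SVP in the gas phase and every barrier as measured from the complex of the two partners. How much does each partner pay to take its shape at the saddle point? The electronic distortion energy of partner A at B3LYP-D3(BJ)/def2-SVP in the gas phase, 10.3 kcal/mol, is larger than that of partner B, 8.5 kcal/mol. On the other side of the ledger stands an electronic interaction energy of -14.2 kcal/mol between the two distorted partners at the transition state at B3LYP-D3(BJ)/def2-SVP in the gas phase.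

Which pairing of filled and empty orbitals lies closer? The gap from the HOMO of partner A to the LUMO of partner B at B3LYP-D3(BJ)/def2-SVP, 7.6 eV, is larger than the gap from the HOMO of partner B to the LUMO of partner A at B3LYP-D3(BJ)/def2-SVP, 6.6 eV. How much charge has moved by the saddle point? Partner A has given up 0.03 e of charge at the transition state, and partner B has taken up 0.03 e of charge at the transition state.

What lies at the end of the path? The step comes with a reaction energy of -98.5 kcal/mol in free energy (low modes after Grimme, 1 atm) between the minima at the two ends of the path at ωB97M-V/def2-TZVP//B3LYP-D3(BJ)/def2-SVP in the gas phase.

One question remains: how high is the pass itself? The calculation arrives at a 17.0 kcal/mol barrier in free energy (low modes after Grimme, 1 atm) above the complex of the two partners at ωB97M-V/def2-TZVP//B3LYP-D3(BJ)/def2-SVP in the gas phase. The blind forecast of 15.0 kcal/mol for the barrier in free energy (low modes after Grimme, 1 atm) above the complex of the two partners at ωB97M-V/def2-TZVP//B3LYP-D3(BJ)/def2-SVP in the gas phase came out 2.0 kcal/mol too low, which counts as a hit.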